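A: Here is the step as drawn: `c1c(scn1)/C=C/C(/[CH:5]=[CH:1]/c1cncs1)=O.[CH:4]1C[CH:2]=[CH:9][CH:3]=1>>s1cncc1[C@@H:1]1[C@@H:5](C(/C=C/c2cncs2)=O)[C@@H:4]2[CH:3]=[CH:9][C@H:2]1C2`. C5 carries the carbonyl group and C1 carries a thiazole ring. C2 and C4 are the two ends of the diene in the cyclopentadiene, and a methylene group joins them.

B: Which bonds have to change?

A: C1-C2 and C5-C4 form. C5-C1, C2-C9 and C3-C4 each drop to a single bond, and C9-C3 rises to a double bond.

A: The reaction is a Diels-Alder reaction.

B: What would one expect from the structures?

A: The forecaster had the drawings, the bonds that change, the method and what was asked, and no number. It reasoned that the ketone should polarise the alkene and place the largest acceptor coefficient on C1. The forecaster expected electron density from the diene to flow first into C1-C2. It concluded that C1-C2 should be clearly shorter than C5-C4 in the transition structure. The forecaster thought the thiazole ring would moderate that imbalance.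

B: And the height of the barrier?

A: The forecaster judged the cyclopentadiene to be a reactive diene and expected the ketone to activate the alkene. It reasoned that the conjugation lost on reaction should work against both.

B: So what does the saddle point look like?

A: The optimised structure has lengths of 2.14 Å for C1-C2 and 2.27 Å for C5-C4 in the transition structure. The forecast of 2.13 Å for C1-C2 was 0.01 Å too short. The guess of 2.40 Å for C5-C4 was 0.13 Å too long. For the bonds themselves, GFN2-xTB yielded both the charges and the Wiberg bond orders.

B: What do the two new bonds look like there?

A: The computation gives C1-C2 with a bond order of 0.34 at the saddle and C5-C4 with a bond order of 0.28.

B: And the bonds of the two reactants?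

A: The reacting alkene of the substrate has C5-C1 with a bond order of 1.40 in the transition state. The cyclopentadiene contributes C2-C9 with a bond order of 1.43, C9-C3 with a bond order of 1.41 and C3-C4 with a bond order of 1.47.

B: Which partner gives electrons?

A: The cyclopentadiene has given up electron density at the transition state, and the substrate has taken up electron density at the transition state.

B: How high is the climb?

A: Gas-phase electronic energy is meant, counted from the partners' complex. The origin of both energies and geometries is OrbMol v2, a neural network potential. The potential mimics ωB97M-V/def2-TZVPD. A small network trained on similar steps at the potential's target DFT level corrected both geometries and energies. The calculation arrives at a 19.0 kcal/mol barrier. The start is one located arrangement of the partners, in one conformer, which need not be the lowest.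

B: How does that compare with the forecast?

A: The blind guess of 18.0 kcal/mol for the barrier turned out 1.0 kcal/mol too low.

B: And the product?

A: For the whole step there is an energy change of -20.1 kcal/mol between the path's two minima. The carbonyl group on the alkene lies away from the diene (exo), and the other approach is not told here.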